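For `COc1ccc([C:2]#[N+:3][CH2-:5])cc1.NC(=O)[CH:6]=[CH2:8]>>COc1ccc([C:2]2=[N:3][CH2:5][CH2:8][C@@H:6]2C(N)=O)cc1`, what happens at C2-C6, C5-C8 and C6-C8, and what barrier does the step have? As drawn, from left to right, this step is a 1,3-dipolar cycloaddition of a nitrile ylide to an alkene. The bonds to be made are C2-C6 and C5-C8, two new carbon-carbon single bonds, and no bond breaks. C6-C8 drops to a single bond. The ylide `[CH2-:5][N+:3]#[C:2]c1ccc(OC)cc1` offers a chain of three atoms: C2, N3 and C5. C2 is bonded to an aryl ring and joined by a triple bond to N3, which carries the formal positive charge. N3 is singly bonded to C5, a methylene end that carries the formal negative charge. The aryl ring is a benzene ring with a methoxy group para to C2. The alkene `[CH2:8]=[CH:6]C(N)=O` is acrylamide. Its C6 carries one hydrogen and the primary amide group, attached through the carbonyl carbon, and its C8 is a terminal methylene with two hydrogens. So C2 is joined to the alkene carbon that bears the amide group, and C5 to the terminal alkene carbon. The product `COc1ccc([C:2]2=[N:3][CH2:5][CH2:8][C@@H:6]2C(N)=O)cc1` holds a new five-membered ring of C2, N3, C5, C8 and C6, and its formal charges have disappeared. The carbon-nitrogen triple bond of the ylide appears in this ring as a double bond, with C2 still bearing the aryl ring. C5 and C8 are neighbouring methylene groups of the ring. C6, bearing the amide group and one hydrogen, is a stereocentre of the drawn configuration. Electronic energies in the gas phase, barriers from the complex of the two partners; both levels on geometries from B3LYP-D3(BJ)/def2-SVP. From the separated molecules this step's barrier at M06-2X/def2-TZVP reads 0.7 kcal/mol; they first bind to a complex 3.6 kcal/mol below them, and from that complex the barriers here are counted. From M06-2X/def2-TZVP to ωB97M-V/def2-TZVP this step's barrier goes from 4.3 kcal/mol to 4.2 kcal/mol: by -0.1 kcal/mol. The 193 steps of its class computed alike show 0.0 kcal/mol in the median for that change, eight of ten between -0.3 kcal/mol and +0.5 kcal/mol: this step lies inside that span. The class's median move, 0.0 kcal/mol, is small: what counts on a next step of this class computed alike is the allowance: the barrier at M06-2X/def2-TZVP with the median added came within 0.5 kcal/mol of the barrier at ωB97M-V/def2-TZVP in eight of ten or more of these steps. On this step itself 4.3 kcal/mol with the median added gives 4.3 kcal/mol, 0.1 kcal/mol from the 4.2 kcal/mol at ωB97M-V/def2-TZVP: within that allowance; without the median added the miss is 0.1 kcal/mol; this step is one of the 193 steps counted.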